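`CC(C)/[CH:7]=[S+:3]/[O-:6].FC(F)(F)OC[C:5]#[CH:8]`

The ring of reacting atoms at the saddle point has five members, C7, S3, O6, C5 and C8, and they come from the two molecules of `CC(C)/[CH:7]=[S+:3]/[O-:6].FC(F)(F)OC[C:5]#[CH:8]>>CC(C)[C@H:7]1[S:3][O:6][C:5](COC(F)(F)F)=[CH:8]1`. As drawn, from left to right, this step is a 1,3-dipolar cycloaddition of a sulfine (a thiocarbonyl oxide) to an alkyne. This sulfine has two forms, and this step starts from the one with the larger group on carbon across from the oxygen; its barrier and reaction energy count from that form alone.

Read from the structures, the sulfine contributes three of these atoms: C7, which carries the isopropyl group and one hydrogen; S3, with a formal positive charge; and O6, with a formal negative charge. The alkyne contributes the other two: C8, the terminal carbon with its hydrogen, and C5, which carries the methylene group bound to the trifluoromethoxy oxygen. Two bonds form, C7-C8 at one end of the alkyne and O6-C5 at the other. C7-S3 drops to a single bond, and C8-C5, a triple bond in the alkyne, is a double bond in the product. The product carries no formal charges, and its ring holds S3 and O6 side by side.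

How high does the saddle point stand above the separated molecules? How much energy lies between the two sides? And how far do these two numbers differ from one level to the next?

The saddle point and the minima on both sides were optimised at B3LYP-D3(BJ)/def2-SVP, and every other level here is a single point on those structures. The level is B3LYP-D3(BJ)/def2-SVP in the gas phase, the energies are given in electronic energy and a barrier is counted from the separated molecules, unless something else is named. For the climb to the saddle point, the calculation gives a barrier of 7.0 kcal/mol in electronic energy above the separated molecules at B3LYP-D3(BJ)/def2-SVP in the gas phase. The whole step comes out with a reaction energy that comes to -69.2 kcal/mol in electronic energy between the separate, relaxed molecules of the two sides at B3LYP-D3(BJ)/def2-SVP in the gas phase.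

Two further levels take up the optimised structures. The first single point yields a barrier of 14.4 kcal/mol in electronic energy above the separated molecules at B3LYP/6-31G(d)//B3LYP-D3(BJ)/def2-SVP in the gas phase. For the whole step it provides a reaction energy that comes to -58.8 kcal/mol in electronic energy between the separate, relaxed molecules of the two sides at B3LYP/6-31G(d)//B3LYP-D3(BJ)/def2-SVP in the gas phase. What is the shift against the level of the optimisation? In electronic energy in the gas phase, the change from B3LYP-D3(BJ)/def2-SVP to B3LYP/6-31G(d)//B3LYP-D3(BJ)/def2-SVP raises the barrier, counted from the separated molecules, by 7.4 kcal/mol.

The other single point gives the saddle point a barrier of 12.1 kcal/mol in electronic energy above the separated molecules at ωB97X-D/def2-SVP//B3LYP-D3(BJ)/def2-SVP in the gas phase. The step as a whole then shows a reaction energy that comes to -72.9 kcal/mol in electronic energy between the separate, relaxed molecules of the two sides at ωB97X-D/def2-SVP//B3LYP-D3(BJ)/def2-SVP in the gas phase. And the shift for this second single point? In electronic energy in the gas phase, the change from B3LYP-D3(BJ)/def2-SVP to ωB97X-D/def2-SVP//B3LYP-D3(BJ)/def2-SVP raises the barrier, counted from the separated molecules, by 5.1 kcal/mol. Outside that comparison, ωB97M-V/def2-TZVP, which benchmarks usually find more accurate, gives this step a barrier of 17.7 kcal/mol and a reaction energy of -55.4 kcal/mol on the same geometries.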